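Notes to self on this step: `C=[C:7](C)/[C:1](N)=[C:5](/N)[NH:2]N>>C=[C:7](C)[NH:2]N.N[C:1]#[C:5]N`.

The forecaster's first thought on seeing these structures was that this would be a concerted fragmentation, a nitrogen shift across a carbon framework coupled to a cycloreversion-like cleavage.

Reading the drawing, C7 carries a methylene end and a methyl group and is joined to C1. C1 and C5 share a double bond, and each of them bears an amino group. C5 also carries N2, and N2 keeps its terminal amino nitrogen on both sides of the arrow. N2-C7 forms, while C1-C7 and N2-C5 break. C5-C1 is drawn double on the left and triple in `N[C:1]#[C:5]N`. The reacting atoms N2, C5, C1 and C7 form a ring of four atoms at the transition state.

The forecaster judged that such a four-center shift would be poorly suited to a single concerted pathway. It reasoned that N2 would have to keep partial bonding to C5 and C7 at once. It expected the electrons of the breaking carbon-carbon bond to be redirected into the new pi bond of the alkyne. The geometry should force the in-plane orbitals into an awkward, nearly square arrangement. Some help was thought to come from the amino groups, which should donate electron density into the developing alkyne and should support positive character at C5 as N2 leaves. The forecaster also reasoned that the methylene end would make C7 an electrophilic acceptor for the incoming nitrogen. It judged that this would help only somewhat. The alkyne product should be not especially stable, and the other fragment should gain only a modest conjugation. The forecaster concluded that the thermodynamic pull would be weak. It expected a barrier in the range of thermally forbidden four-center rearrangements.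

For the geometry, the forecaster pictured N2 roughly midway between its old and new carbon partners. It expected the breaking N2-C5 to be slightly shorter than the forming N2-C7. It reasoned that the nitrogen lone pair and the alkene would both resist full detachment. It also reasoned that parallel bond breaking and bond formation under a weak driving force would put the transition state near the middle of the path.

Now to the calculation. Convention for these notes: what follows is electronic energy at ωB97M-V/def2-TZVP on geometries from B3LYP-D3(BJ)/def2-SVP in the gas phase wherever nothing else is named, with each barrier counted from the minimum at the reactant end of the path.

The climb comes out as a barrier of 87.5 kcal/mol in electronic energy above the minimum at the reactant end of the path at ωB97M-V/def2-TZVP//B3LYP-D3(BJ)/def2-SVP in the gas phase.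

The blind forecast of 68.0 kcal/mol for the barrier in electronic energy above the minimum at the reactant end of the path at ωB97M-V/def2-TZVP//B3LYP-D3(BJ)/def2-SVP in the gas phase lies 19.5 kcal/mol under the calculated value.

For the whole step, the calculation has a 37.6 kcal/mol reaction energy in electronic energy between the minima at the two ends of the path at ωB97M-V/def2-TZVP//B3LYP-D3(BJ)/def2-SVP in the gas phase. At this level the step is further uphill than the forecast of a weak thermodynamic pull suggested.

On to the bonds themselves. For the new bond, the optimised structures have N2-C7 at 1.38 Å at the product end of the path and N2-C7 at 1.55 Å at the transition state.

The forecast of 2.10 Å for N2-C7 is 0.55 Å longer than the calculated value.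

The link from nitrogen to its old carbon partner comes with N2-C5 at 1.41 Å at the reactant end of the path and N2-C5 at 2.09 Å at the transition state.

The forecast of 1.95 Å for N2-C5 is 0.14 Å shorter than the calculated value and counts as a hit. The guess that N2-C5 would be shorter than N2-C7 does not hold, though, as N2 sits closer to C7.

The carbon-carbon bond that breaks has C1-C7 at 1.48 Å at the reactant end of the path and C1-C7 at 1.59 Å at the transition state.

Next, the electronic side of things: the bond orders are of Wiberg's kind, in the IAO basis and the charges are IAO charges, at B3LYP-D3(BJ)/def2-SVP. The ring atoms carry a charge of 0.10 e on C5 at the reactant end of the path and a charge of 0.00 e on C5 at the transition state. On these charges, the guess of positive character at C5 as N2 leaves does not hold. For the atom that receives nitrogen, the calculation has a charge of 0.02 e on C7 at the reactant end of the path and a charge of 0.13 e on C7 at the transition state. The migrating nitrogen itself shows a charge of -0.29 e on N2 at the reactant end of the path and a charge of -0.23 e on N2 at the transition state.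

The saddle point has a bond order of 0.83 for N2-C7, a bond order of 0.35 for N2-C5 and a bond order of 0.81 for C1-C7. The link between the two alkyne carbons stands at a bond order of 1.70 for C5-C1. N2-C7 stands at 71% of its change in bond order, and N2-C5 stands at 67% of its change in bond order. C1-C7 stands at 22% of its change in bond order. The path has a single stage, and the three forming and breaking bonds have made 53% of their change in bond order on average at the transition state.

On where the saddle point stands along the path: the blind forecast that the transition state would be central holds: this is a central transition state.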